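A methyl group on a cationic nitrogen, and a negatively charged oxygen two bonds along the chain: that is what sits at the reacting atoms in `[H]/[N:1]=[N+:5](\N[O-:9])[CH3:6]>>[H]/[N:1]=[N:5]\N[O:9][CH3:6]`. Sorted by what happens to the bonds, this step stands with steps that start from one molecule, from a public data set, recomputed alike, in which likewise a carbon-oxygen bond forms and a carbon-nitrogen bond breaks. The class takes in which changing bonds share an atom and leaves out all else in a structure; in size the members go up to 10 non-hydrogen atoms. The reactant, `[H]/[N:1]=[N+:5](/[CH3:6])N[O-:9]`, is an open chain with no ring, neutral overall. N1 carries one hydrogen and is double-bonded to N5. N5 bears the formal plus charge and has three neighbours: N1, the methyl carbon C6 and an unlabelled nitrogen. That unlabelled nitrogen carries one hydrogen and links N5 to O9. O9 bears the formal minus charge and has that linking nitrogen as its one neighbour. C6 carries three hydrogens. The reacting atoms are C6, N5 and O9, and the linking nitrogen stands between N5 and O9, outside the list of changing bonds. One bond forms and one breaks: C6-N5 breaks and C6-O9 forms. What is new in the product, `[H]/[N:1]=[N:5]\N[O:9][CH3:6]`, is the C6-O9 bond: O9 now bears the methyl group beside the linking nitrogen, N5 has just two neighbours, and neither atom carries a formal charge. Barriers from the minimum at the reactant end of the path, in electronic energy, in the gas phase, on geometries optimised at B3LYP-D3(BJ)/def2-SVP. At B3LYP-D3(BJ)/def2-SVP this step's barrier is 54.4 kcal/mol, at ωB97M-V/def2-TZVP 53.5 kcal/mol: a move by -0.9 kcal/mol. The 145 steps of its class computed alike show +0.6 kcal/mol in the median for that change, eight of ten between -2.4 kcal/mol and +2.8 kcal/mol: this step lies inside that span. The class's median move, +0.6 kcal/mol, is smaller than the allowance, so it is the allowance that counts; the barrier at ωB97M-V/def2-TZVP of a next step computed alike is estimated by its barrier at B3LYP-D3(BJ)/def2-SVP with the class's median added, give or take 3.0 kcal/mol: in the class itself that held for eight of ten or more of the steps. Taken as it is, this step's barrier at B3LYP-D3(BJ)/def2-SVP misses the one at ωB97M-V/def2-TZVP by 0.9 kcal/mol; with the median added the sum reads 55.0 kcal/mol and misses by 1.5 kcal/mol: within the allowance; on this step the median added makes the miss larger, not smaller. This step is one of the 145 steps counted.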